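`CN(O)[C:9](=O)[C:3](=[O:4])[NH:1]C`

Let us put up what stays the same in both reactions. A methylamino nitrogen, N1, is bonded to a carbonyl carbon, C3, which bears O4 and is bonded to a second carbonyl carbon, C9. Between reactant and product the bond N1-C9 forms, C9-C3 breaks and N1-C3 breaks, and C3 and O4 are found in carbon monoxide. The reacting atoms N1, C3 and C9 form a ring of three atoms at the saddle point.

What we change is the group on C9, an atom that gains one bond and gives up another. In `CNC(=O)C(=O)N(C)O` it is the hydroxy(methyl)amino group; in `CNC(=O)C(=O)C(=O)O` it is the carboxy group. We write the first reaction out as `CN(O)[C:9](=O)[C:3](=[O:4])[NH:1]C>>[O+:4]#[C-:3].CN(O)[C:9](=O)[NH:1]C`. How high is each barrier? Which bonds at C9 differ between the two saddle points?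

A word on conventions: what follows is electronic energy at B3LYP-D3/TZVP in the gas phase wherever nothing else is named, with each barrier counted from the reactant as the data set optimised it on its own. The energies are the RGD1 data set's own, at B3LYP-D3/TZVP; the set assigned each saddle point to its reaction with a trained classifier and reports no path followed from any of them at a DFT level; bond orders and charges are ours, at B3LYP-D3(BJ)/def2-SVP on the data set's geometries. For the barriers we have this: from the hydroxy(methyl)amino member to the carboxy member the barrier in electronic energy at B3LYP-D3/TZVP in the gas phase (above the reactant as the data set optimised it on its own) goes down by 23.2 kcal/mol, from 81.9 kcal/mol to 58.7 kcal/mol.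

Now the two transition states. For anything on how far a bond has changed, the bond orders are of Wiberg's kind, in the IAO basis, at B3LYP-D3(BJ)/def2-SVP on the data set's geometries. The group stands on C9. We ask about the new bond to that atom: N1-C9 at the transition state of the carboxy member, 1.61 Å, is shorter than that bond at the transition state of the hydroxy(methyl)amino member, 1.65 Å. Within each member we set N1-C9 beside the breaking bond at the same carbon: at the transition state of the hydroxy(methyl)amino member, C9-C3 is less advanced than N1-C9, and at the transition state of the carboxy member, N1-C9 is further along than C9-C3. The other breaking bond, N1-C3, does not touch C9. The computed bond orders say that at the transition state of the hydroxy(methyl)amino member, N1-C3 is further along than C9-C3, and at the transition state of the carboxy member, C9-C3 is less advanced than N1-C3. On what the members share, the two members are about the same in the N1-C3 distance and the mean share of their change in bond order that the three forming and breaking bonds have made, all at the transition state; and the transition state is central in both members. How evenly do the bonds change? In the calculation the synchronicity at the transition state of the carboxy member, 0.74, is larger than that at the transition state of the hydroxy(methyl)amino member, 0.67. On the product side, the reaction energy in electronic energy at B3LYP-D3/TZVP in the gas phase (between the molecules of the two sides, each as the data set optimised it on its own) for the hydroxy(methyl)amino member, 15.4 kcal/mol, is higher than that for the carboxy member, -5.0 kcal/mol.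

That leaves the breaking bond at the substituted carbon, where C9-C3 at the transition state of the hydroxy(methyl)amino member, 1.58 Å, is shorter than that bond at the transition state of the carboxy member, 1.64 Å. Does this distance go along with the barrier here? In this pair the lower barrier in electronic energy at B3LYP-D3/TZVP in the gas phase goes with the longer C9-C3 distance at the transition state.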